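Question: how high is the barrier, and what does the transition state look like, when `[CH2:3]=[N+:4]([O-:8])c1ccccc1` adds to `N#C[C:9]#[C:7]C#N` to give `N#CC1=C(C#N)ON(c2ccccc2)C1`?

The forecaster could see the drawn structures, the list of bonds that change, and the level and medium that were asked for. It could see no energy, no length and no bond order from the calculation. The drawings show this much. One molecule carries a methylene carbon C3 doubly bonded to a positively charged nitrogen N4, which bears a phenyl ring and a negatively charged oxygen O8. The other is a linear alkyne, C9 and C7, with a cyano group at each end. In the product a ring of five atoms has been made. C3-C9 forms and O8-C7 forms. To fix the names, partner A is `[CH2:3]=[N+:4]([O-:8])c1ccccc1`, which bears C3, N4 and O8, and partner B is `N#C[C:9]#[C:7]C#N`, which bears C7 and C9.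

The forecaster reasoned that the filled orbital of the phenyl-bearing molecule would interact with the empty orbital of the alkyne. It thought that the two cyano groups should push that empty orbital down, and, probably wrongly, that the unsubstituted methylene carbon should be a good donor; in a nitrone such as partner A, that carbon is the electrophilic end. Some cost was expected for bending the linear alkyne and for pyramidalising the methylene carbon, but the forecaster judged that the electronic match should outweigh it. A barrier below that of an unactivated alkyne was therefore expected. For the geometry, the forecaster mistakenly argued that C3 would carry the larger orbital coefficient, which in a nitrone's highest filled orbital lies on the oxygen, and inferred from that mistaken premise that C3-C9 should be the shorter of the two new contacts and O8-C7 the longer. With such a barrier and a strongly exergonic ring closure, the forecaster concluded that the saddle point should come early.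

Now the calculation, beginning with geometry. At the saddle point the reacting atoms form a ring of five atoms, and the optimised structure has C3-C9 at 2.23 Å at the transition state. The forecast of 2.15 Å for C3-C9 is 0.08 Å shorter than the calculated value and counts as a hit. The second contact is found as O8-C7 at 2.09 Å. For this carbon-oxygen distance, the forecast of 2.45 Å for O8-C7 is 0.36 Å longer than the calculated value. The guess that C3-C9 would be the shorter of the two new contacts does not hold.

The next question is how far the bonding has changed. In what comes next, charges are IAO charges and bond orders are Wiberg bond orders in the IAO basis, at B3LYP-D3(BJ)/def2-SVP. By that count, the bond order of C3-C9 at the transition state, 0.30, and that of O8-C7, 0.30, are about the same. Set against the product, on average the two forming bonds stand at 27% of their change in bond order at the transition state. On the position of the saddle point along the path, the blind forecast that the transition state would be early holds: the saddle point is early.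

Last comes the height. As a convention, energies are given in free energy (harmonic, 1 atm) at ωB97M-V/def2-TZVP//B3LYP-D3(BJ)/def2-SVP in the gas phase, unless something else is named, and a barrier is counted from the complex of the two partners. A split of the electronic energy is available: the 7.9 kcal/mol of electronic energy to distort partner A, the 12.1 kcal/mol of electronic energy to distort partner B and the electronic interaction energy of -21.5 kcal/mol between them add up to the barrier of -1.5 kcal/mol in electronic energy above the separated molecules at B3LYP-D3(BJ)/def2-SVP in the gas phase. From the complex, the computed climb is a 10.5 kcal/mol barrier in free energy (harmonic, 1 atm) above the complex of the two partners at ωB97M-V/def2-TZVP//B3LYP-D3(BJ)/def2-SVP in the gas phase. Regarding this height, the blind forecast of 12.0 kcal/mol for the barrier in free energy (harmonic, 1 atm) above the complex of the two partners at ωB97M-V/def2-TZVP//B3LYP-D3(BJ)/def2-SVP in the gas phase lies 1.5 kcal/mol over the calculated value and counts as a hit.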